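What has to be known is what is drawn: `O=C1OC[C@@H]([C@@H](/C=C/Cc2ccccc2)[OH:9])N1C(=O)C1CCCC1.Cn1cc[n+:6]([C:4](C)=O)c1.C[C:3](=O)[O-:7]>>C[C:4](=O)[O:9][C@H](/C=C/Cc1ccccc1)[C@@H]1COC(=O)N1C(=O)C1CCCC1.C[C:3](=O)[OH:7].Cn1cc[n:6]c1`.

On seeing these structures the forecaster thought the acetyl methylimidazolium a very strong acylating agent. The forecaster was given the drawings, the bonds that change, the method and what was asked, and no number. The forecaster reasoned that the positive charge of the ring would make C4 highly electrophilic and would weaken the C4-N6 bond. It expected neutral methylimidazole to leave easily. The forecaster also expected acetate to pull on H9 and so make O9 much more nucleophilic. It concluded that the intrinsic demand should be small.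

What, then, should cost energy? The forecaster argued that in the gas phase the reactants would be a tightly bound ion pair. It reasoned that strong electrostatic attraction would hold the acetate in place. Reorganising that pair should cost some energy, and bending the acyl group out of conjugation with the ring should cost some too. The oxazolidinone on the neighbouring carbon should add a little more. The forecaster reasoned that charge neutralisation should limit the barrier, and it concluded on a single figure.

What about the two bonds at C4? The forecaster assumed a tetrahedral C4 at the saddle point, with O9 well bonded there. It argued that the easy departure of the leaving group should stretch C4-N6 noticeably beyond its normal length. The forecaster expected O9-C4 to be about as long, perhaps slightly longer.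

Each of these claims needs a number. What kind of step is this?

The change drawn is an acyl transfer from an acyl imidazolium ion to an alcohol, with a carboxylate taking the proton.

And what stands behind the numbers?

The source of energies and geometries is OrbMol v2 (a neural network potential). The potential imitates ωB97M-V/def2-TZVPD. A small network trained on like steps at the potential's target DFT level corrected each electronic energy. Numbers mean gas-phase electronic energy, counted from the minimum on the reactant side; at the start of the path the molecules form one complex.

How high is the step? The climb comes out as a 13.4 kcal/mol barrier. The blind guess of 11.0 kcal/mol for the barrier proved 2.4 kcal/mol too low. A single conformer and arrangement of the partners was followed, and a lower one may exist.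

Does the step give energy back? The balance is a -9.6 kcal/mol reaction energy, between the path's two minima, where the products stay together as one complex.

Now the proton. The O9-H9 bond breaks and the H9-O7 bond forms. The reactant picture has O9-H9 of length 1.00 Å at the reactant end of the path. The saddle point shows an O9-H9 distance of 1.24 Å in the transition state and H9-O7 measuring 1.17 Å at the saddle point. The product picture has H9-O7 at 0.97 Å at the end of the path.

How much of each bond is present at the transition state? The bond orders are Wiberg's, by GFN2-xTB. For the proton, the computation shows O9-H9 with a bond order of 0.35 in the transition state and H9-O7 with a bond order of 0.48. Around C4 there is O9-C4 with a bond order of 0.21 and C4-N6 with a bond order of 0.88. Within the acetate, the same structure has C3-O7 with a bond order of 1.23.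

What do the distances at C4 say? O9 has to bond to C4, and the computed structure shows an O9-C4 separation of 2.15 Å at the saddle. The forecast of 1.78 Å for O9-C4 proved 0.37 Å too short. The product picture has an O9-C4 length of 1.36 Å at the end of the path.

That leaves the bond to the ring nitrogen. The computed geometry has C4-N6 measuring 1.44 Å at the path's start, and the saddle point shows C4-N6 measuring 1.49 Å at the saddle. The guess of 1.75 Å for C4-N6 lay 0.26 Å too long. Zero-point energy is missing from the electronic energies, and a hydrogen moves in this step. The path ends with the imidazole off the carbon, and a shallow adduct in between cannot be ruled out at the reference level.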